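What changes in this step, `CO[B:4](OC)[CH2:9]/[CH:1]=[CH:7]/C.FC[CH:3]=[O:2]>>CO[B:4](OC)[O:2][C@@H:3](CF)[C@H:7](C)[CH:1]=[CH2:9]`, and how high is its barrier?

The ring of the reacting atoms at the saddle point has six members, in a boat: O2, B4, C9, C1, C7 and C3. The step drawn here, read from left to right, is an allylboration of an aldehyde.

The boron partner has one boron atom, B4, carrying two methoxy groups and a four-carbon chain. That chain is joined to B4 through its methylene end, C9; C9 is bonded to C1, C1 is double-bonded to C7 in a trans arrangement, and C7 carries a methyl group. The other partner is an aldehyde whose carbon, C3, is double-bonded to O2 and carries one hydrogen and a fluoromethyl group. C7-C3 forms between the methyl-bearing end of the chain and the aldehyde carbon. B4-O2 forms between boron and the aldehyde oxygen, and C9-B4 breaks. C1-C9 rises to a double bond, while C7-C1 and O2-C3 each drop to a single bond. In the product, B4 bears three oxygens, C3 bears O2, C7 and the fluoromethyl group, and C7 bears the methyl group and a terminal vinyl group.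

One level throughout, B3LYP-D3(BJ)/def2-SVP, gas phase, geometries and harmonic frequencies included; in this class two molecules meet at the saddle point; each barrier is taken from the separated molecules. Zero-point energy is what a molecule's vibrations keep at absolute zero; a barrier takes in its change from starting point to saddle point. In electronic energy the barrier is 3.6 kcal/mol, with zero-point energy 5.6 kcal/mol: this step's correction comes to +2.0 kcal/mol. Four in five of 56 counted steps of the class show a correction from +1.4 kcal/mol to +2.4 kcal/mol, median +1.9 kcal/mol; this step's correction lies inside that range. An estimate for a further step of the class: its electronic barrier and 1.9 kcal/mol on top, give or take 0.5 kcal/mol; at least four counted steps in five bear that out. Tried on this step: 3.6 kcal/mol and 1.9 kcal/mol add up to 5.5 kcal/mol; the calculation gives 5.6 kcal/mol: 0.1 kcal/mol off, inside the margin. With the geometries unchanged, a better level, ωB97M-V/def2-TZVP, gives this step an electronic barrier of 11.5 kcal/mol.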